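Notes to self on this fragmentation, starting from the drawing. The reactant is `CN[N:8](O)C[CH2:5][O:2]N`. C5 is a methylene carbon that carries H5 and the oxygen O2, and O2 in turn carries an amino group. One carbon further along the chain sits N8, which bears a hydroxyl group and a methylamino group. So C5 and N8 are separated by a single methylene carbon, and a bond between them closes a three-membered ring.

The products are `CN[N@@+:8]1(O)C[CH-:5]1` and `N[OH:2]`. In the ring product N8 is drawn with a formal positive charge, and C5 is drawn with a formal negative charge. The second product is the small fragment that holds O2, its amino group and H5.

Bookkeeping of the bonds: C5-N8 forms, O2-H5 forms, C5-H5 breaks, C5-O2 breaks. O2 departs from the same carbon from which it picks up H5.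

Questions to carry along the path. Where do the reacting atoms stand at the start of the stretch in which the bonds change, and what is the energy there? Where on that stretch is the transition state, and how high is it? Does the ring bond change along with the others or on its own schedule? What does the molecule look like at the product end?

Conventions, once: the level is B3LYP-D3(BJ)/def2-SVP in the gas phase and the energies are given in electronic energy, unless something else is named; a barrier is counted from the minimum at the reactant end of the path. Also, bond orders are Wiberg bond orders in the IAO basis.

Start of the stretch. The things to look at are the distances around C5 and the energy: at 1% of the stretch of the path in which the bonds change the electronic energy at B3LYP-D3(BJ)/def2-SVP in the gas phase is 40.4 kcal/mol above the minimum at the reactant end of the path, with C5-N8 at 2.27 Å (bond order 0.06), O2-H5 at 2.24 Å (0.00), C5-H5 at 1.09 Å (0.96), C5-O2 at 1.90 Å (0.77).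

Next thing to locate is the top. In the calculation, the transition state lies at 65% of the stretch of the path in which the bonds change. The climb to it comes out as an 89.9 kcal/mol barrier in electronic energy above the minimum at the reactant end of the path at B3LYP-D3(BJ)/def2-SVP in the gas phase. Single points on the same geometries give a 95.4 kcal/mol barrier in electronic energy above the minimum at the reactant end of the path at ωB97M-V/def2-TZVP//B3LYP-D3(BJ)/def2-SVP in the gas phase.

Now the sequence question, asked for the ring bond against each of the other three. Against the departing oxygen, along the path C5-N8 lags behind C5-O2. Against the bond from carbon to hydrogen, along the path C5-N8 lags behind C5-H5. Against the new bond from oxygen to hydrogen, along the path C5-N8 lags behind O2-H5. As for the overall form of the profile, the path runs in one stage.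

Now the product end of the stretch. Here I want the ring distance, the hold of O2 on H5, what remains between C5 and its two leaving atoms, and the energy: at 99% of the stretch of the path in which the bonds change the electronic energy at B3LYP-D3(BJ)/def2-SVP in the gas phase is 83.9 kcal/mol above the minimum at the reactant end of the path, with C5-N8 at 1.78 Å (bond order 0.59), O2-H5 at 1.01 Å (0.69), C5-H5 at 1.65 Å (0.20), C5-O2 at 2.49 Å (0.14).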